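The reactant `C[C@@H](C1CC1)[CH:7]=[O+:2][BH3-:6]` holds its reacting atoms in the chain C7, O2, B6. C7 carries one hydrogen and is double-bonded to O2, which bears a formal positive charge. B6 is bonded to O2, bears a formal negative charge and carries three hydrogens, H6 among them. Next to C7 stands a stereogenic carbon with a methyl group and a cyclopropyl group. The product drawn on the right is `C[C@@H](C1CC1)[CH2:7][O:2][BH2:6]`, with both formal charges gone. As drawn, from left to right, this step is a hydride shift from boron to carbon in the Lewis adduct of a borane and a carbonyl compound. In the same step the H6-C7 bond forms, the B6-H6 bond breaks and the C7-O2 bond drops to a single bond.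

The forecaster reasoned that binding to O2 had already made C7 open to hydride attack. H6 would have only a short distance to travel to C7. The forecaster judged the methyl and cyclopropyl groups to be weak donors that would nudge the barrier up a touch. The forecaster assumed that they would hardly hinder the approach of H6. The forecaster reasoned that a charge-separated adduct with a weak dative oxygen-boron bond would give way to a neutral product with strong carbon-hydrogen and boron-oxygen bonds. That exchange should make the step exothermic.

The height of the climb needs a stated convention: barriers are counted from the reactant at its lowest located minimum; unless something else is named they are given in electronic energy, in the gas phase, at ωB97M-V/def2-TZVP//B3LYP-D3(BJ)/def2-SVP. The calculation gives a barrier of 14.6 kcal/mol in electronic energy above the reactant at its lowest located minimum at ωB97M-V/def2-TZVP//B3LYP-D3(BJ)/def2-SVP in the gas phase. The blind forecast of 13.0 kcal/mol for the barrier in electronic energy above the reactant at its lowest located minimum at ωB97M-V/def2-TZVP//B3LYP-D3(BJ)/def2-SVP in the gas phase was 1.6 kcal/mol too low, which counts as a hit. The reactant end of the path is a minimum of its own, and from that zero the climb comes to a barrier of 13.9 kcal/mol in electronic energy above the minimum at the reactant end of the path at ωB97M-V/def2-TZVP//B3LYP-D3(BJ)/def2-SVP in the gas phase.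

The next question is the level of theory. On the geometries optimised at B3LYP-D3(BJ)/def2-SVP, the saddle point's and those of the minima on both sides, the barrier in electronic energy above the reactant at its lowest located minimum in the gas phase comes to 16.3 kcal/mol at B3LYP-D3(BJ)/def2-SVP, 15.6 kcal/mol at M06-2X/6-31G(d), 16.0 kcal/mol at ωB97X-D/def2-SVP, 14.9 kcal/mol at ωB97X-D/def2-TZVP and 14.6 kcal/mol at ωB97M-V/def2-TZVP. For the first comparison, in electronic energy in the gas phase, the change from B3LYP-D3(BJ)/def2-SVP to M06-2X/6-31G(d)//B3LYP-D3(BJ)/def2-SVP moves the barrier, counted from the reactant at its lowest located minimum, by 0.7 kcal/mol, which counts as about the same. On the same footing, in electronic energy in the gas phase, the change from B3LYP-D3(BJ)/def2-SVP to ωB97X-D/def2-SVP//B3LYP-D3(BJ)/def2-SVP moves the barrier, counted from the reactant at its lowest located minimum, by 0.3 kcal/mol, which counts as about the same. The third comparison stays with that functional and reads across to its companion basis: in electronic energy in the gas phase, the change from B3LYP-D3(BJ)/def2-SVP to ωB97X-D/def2-TZVP//B3LYP-D3(BJ)/def2-SVP lowers the barrier, counted from the reactant at its lowest located minimum, by 1.4 kcal/mol.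

The step leads to the neutral product. The path ends with a -37.4 kcal/mol reaction energy in electronic energy between the minima at the two ends of the path at ωB97M-V/def2-TZVP//B3LYP-D3(BJ)/def2-SVP in the gas phase. The same path has a -37.2 kcal/mol reaction energy in electronic energy between the minima at the two ends of the path at B3LYP-D3(BJ)/def2-SVP in the gas phase. The step also shows a -37.6 kcal/mol reaction energy in electronic energy between the separate, relaxed molecules of the two sides at ωB97M-V/def2-TZVP//B3LYP-D3(BJ)/def2-SVP in the gas phase. The blind forecast of -35.0 kcal/mol for the reaction energy in electronic energy between the separate, relaxed molecules of the two sides at ωB97M-V/def2-TZVP//B3LYP-D3(BJ)/def2-SVP in the gas phase was 2.6 kcal/mol too high.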